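The bonds to make and break, named by their atom labels, can be read from the drawing: `CC(=O)[CH:2]=[N+:8]=[N-:4].C/[N:6]=[CH:3]/CCC#N>>CC(=O)[C@@H:2]1[N:8]=[N:4][N:6](C)[C@H:3]1CCC#N`. As drawn, from left to right, this step is a 1,3-dipolar cycloaddition of a diazo compound to an imine. C2-C3 and N4-N6 are the two new bonds, and nothing is broken outright: each pair of atoms bonded on the left is still bonded on the right. C2-N8 drops to a single bond, and C3-N6 drops to a single bond. On the left stands the diazo compound `CC(=O)[CH:2]=[N+:8]=[N-:4]`. Its C2 carries one hydrogen and an acetyl group and has a double bond to N8, which bears the formal positive charge, while the end atom N4 bears the formal negative charge. Its partner is the imine `C/[N:6]=[CH:3]/CCC#N`. Here N6 carries a methyl group, and C3 carries one hydrogen and a chain of two methylene groups ending in a cyano group. On the right stands one neutral molecule, `CC(=O)[C@@H:2]1[N:8]=[N:4][N:6](C)[C@H:3]1CCC#N`, with no formal charges. Its five-membered ring runs C2, N8, N4, N6, C3 and holds two carbons and three nitrogens, with N8-N4 as the ring's double bond. C2 and C3 are both drawn as stereocentres. One set of geometries, optimised at B3LYP-D3(BJ)/def2-SVP, serves both levels; reaction energies are differences between the separate, relaxed molecules of the two sides; all energies are electronic energies in the gas phase. This step's reaction energy reads -19.6 kcal/mol at B3LYP-D3(BJ)/def2-SVP and -20.8 kcal/mol at ωB97M-V/def2-TZVP; the shift is -1.2 kcal/mol. Over 68 counted steps of this class, the shift has a median of -2.1 kcal/mol, eight of ten from -3.3 kcal/mol to -1.1 kcal/mol; this step is among those counted and lies inside that span. On a further step of the class, the class's rule gives its reaction energy at ωB97M-V/def2-TZVP as the one at B3LYP-D3(BJ)/def2-SVP less 2.1 kcal/mol; the margin is 1.2 kcal/mol (how far the span above reaches from its median); such a margin covers the move from one level to the other and says nothing of the error left at the second. Applied to this step, the rule turns -19.6 kcal/mol into -21.7 kcal/mol (less 2.1 kcal/mol); the calculation at ωB97M-V/def2-TZVP has -20.8 kcal/mol; 0.9 kcal/mol apart, inside the margin.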